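Start with what sits on the reacting atoms in `O=[C:1]=[CH2:6].ClC=[C:7]=[O:8]>>O=[C:1]1[CH2:6]/[C:7](=C\Cl)[O:8]1`. What do you see on the left? Two ketenes. In `[CH2:6]=[C:1]=O` the end carbon C6 is a plain methylene group, two hydrogens and no substituent, and its neighbour C1 stands between C6 and an oxygen, with a double bond on each side. In `[O:8]=[C:7]=CCl` the end carbon bears one hydrogen and one chlorine, and it is joined by a double bond to C7, which in turn has a double bond to O8. So the chlorine sits on the carbon next to C7, and that carbon stays out of the new ring.

Now read the right-hand side. What is `O=[C:1]1[CH2:6]/[C:7](=C\Cl)[O:8]1`? A ring of four atoms, running C1, C6, C7, O8 and back to C1. C1 keeps its outer oxygen as a carbonyl group. O8 has become the ring oxygen, bound to both C1 and C7, so the ring contains an ester link. C6 is still a methylene group, now lying between C1 and C7. C7 keeps its double bond to the carbon with the chlorine, and that double bond now stands outside the ring.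

Which bonds must change to get there? Two bonds form. C6-C7 forms between the methylene end of one partner and the carbonyl carbon of the other. C1-O8 forms and closes the ring. C6-C1 drops to a single bond, and so does C7-O8. Each partner thus spends one of its two double bonds, and every atom on the left reappears on the right.

How high is the barrier for this step? No structure was relaxed in a solvent: each number there rests on single points at the gas-phase geometries and is set against the gas phase; energies are electronic, at B3LYP-D3(BJ)/def2-SVP, the barrier counted from the complex of the two partners; 0.5 kcal/mol or less counts as about the same. For this ring closure the calculation gives a barrier of 16.9 kcal/mol in the gas phase. Acetonitrile lowers the barrier by 7.9 kcal/mol in the conductor-like model and lowers it by 8.5 kcal/mol in SMD. Toluene lowers the barrier by 4.1 kcal/mol in the conductor-like model and lowers it by 4.1 kcal/mol in SMD. In the conductor-like model the barrier comes out 3.8 kcal/mol lower in acetonitrile than in toluene. Charges are IAO charges. The labelled atoms are C1 and C6 of the unsubstituted ketene and C7 and O8 of the chlorinated one, and at them C6-C7 and C1-O8 form while C6-C1 and C7-O8 drop to single bonds. At the transition state the labelled atoms bear about as much charge, signs aside, as at the reactant end of the path. Take 100 steps computed alike whose labelled atoms bear about as much charge, signs aside, at the transition state: acetonitrile in the conductor-like model lowers the barrier in 54 of them, leaves it about the same in 33 and raises it in 13; this step is among the 54 with the lower barrier; in SMD acetonitrile lowers this step's barrier.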